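A: Here is the step as drawn: `[C:7](#[CH:5])c1ccc(-c2cn(CCNc3ccnc4c3ccc(Cl)c4)nn2)cc1F.c1cc(C[N:2]=[N+:6]=[N-:1])ccc1F>>N(c1c2c(cc(Cl)cc2)ncc1)CCn1cc(-c2cc(F)c(cc2)-[c:7]2[cH:5][n:2](Cc3ccc(cc3)F)[n:6][n:1]2)nn1`.

B: What can be read off the structures?

A: The substrate carries a terminal alkyne, with C5 bearing the hydrogen and C7 joined to a fluorinated aryl ring. A triazole in that substrate is linked through a two-carbon chain to a chloroquinoline amine. The fluorobenzyl azide has the nitrogen chain N2, N6, N1, with N2 on the methylene group. In the product, C5-N2 and C7-N1 are new bonds.

A: As drawn, the step is a cycloaddition of an azide to a terminal alkyne that gives the 1,4-triazole.

B: How would someone reason who had only the drawings?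

A: The forecaster was shown the drawings, the bonds that change, the method and what was asked, and no number. The forecaster reasoned that neither partner was strongly activated. The forecaster argued that alkyne and azide would both have to bend, and that this distortion would make up the bulk of the barrier.

B: Did the substituents count for anything in that reasoning?

A: The forecaster expected the fluorine and the triazolyl group to make the aryl ring mildly electron-poor, and that should help only slightly. Conjugation of the aryl ring with the alkyne should give some stabilisation as well. The forecaster judged the fluorobenzyl group close to a simple alkyl group.

B: And the two large partners lying against each other?

A: The forecaster reasoned that part of their mutual attraction would be lost in the compact reacting geometry. That loss should raise the barrier a little. The forecaster then guessed a figure for the barrier.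

B: What about the forming bonds?

A: The forecaster expected both to be long at the transition state. It reasoned that the unhindered terminal carbon C5 could approach the more electron-rich nitrogen N2 closely. C5-N2 should be the shorter of the two, and C7-N1 at the aryl-bearing carbon should be the longer.

B: Then to the calculation. What stands behind its numbers?

A: The origin of the coordinates and energies is a neural network potential, OrbMol v2. The potential was built to copy ωB97M-V with def2-TZVPD. A small network taught on like steps at the potential's target DFT level corrected geometries and energies alike. Energies are gas-phase electronic energy, measured from the complex of the two partners.

B: How high is the step?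

A: The computation gives a barrier of 23.6 kcal/mol. The blind forecast of 23.0 kcal/mol for the barrier ended up 0.6 kcal/mol too low. The start is one located arrangement of the partners, in one conformer, which need not be the lowest.

B: And the other side of the balance?

A: The two sides differ by an energy change of -68.8 kcal/mol, between the two end minima.

B: What do the bonds look like at the transition state?

A: GFN2-xTB yielded charges and Wiberg bond orders. The new contacts show C5-N2 with a bond order of 0.28 at the transition state and C7-N1 with a bond order of 0.23. Within the partners there are C5-C7 with a bond order of 2.53, N2-N6 with a bond order of 1.45 and N6-N1 with a bond order of 2.12.

B: What are the finished bonds for comparison?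

A: The product has C5-N2 of length 1.35 Å at the path's end and C7-N1 measuring 1.36 Å at the end of the path.

B: And the distances in the optimised saddle point?

A: For the bond at the terminal carbon, the structure has C5-N2 of length 2.08 Å in the transition structure. The guess of 2.06 Å for C5-N2 lay 0.02 Å too short.

B: The bond at the aryl-bearing carbon?

A: There the structure has a C7-N1 distance of 2.22 Å at the saddle. The forecast of 2.27 Å for C7-N1 proved 0.05 Å too long.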